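Let us start with what the forecaster has on the board and what it lacks. It has the two drawings, `C[C@:4]12[CH2:3][C@H]1[CH2:6][O:7]2` on the left and `CC1=[O+][CH-][C@@H]1C` on the right, and the list of bonds that change. It has no energy, no length and no geometry of any saddle point.

What do the drawings say? The reactant is a bicycle: a three-membered carbon ring shares one edge with a four-membered ring that holds the oxygen. C4 carries the methyl group and is bonded to O7 and to C3. C6 is the methylene carbon next to O7. In the step C4-C3 breaks, so the small ring opens. C6-H6 breaks and C3-H6 forms, which makes C3 a methyl group. The product is drawn with a positive formal charge on O7, a double bond from C4 to O7 and a negative formal charge on C6.

Now the reasoning toward the guesses. The forecaster pictured the hydrogen crossing the ring as a geometrically awkward shift that should cost a great deal by itself. It reasoned that separating charge onto oxygen and carbon with nothing around to support it would push the barrier up again. The forecaster thought the methyl group on C4 and the lone pair on O7 would help somewhat as C4-C3 opens, but it expected nothing comparable to help C6. The forecaster judged the product to be costly, so it expected a transition state that looks like the product. On the lengths, it expected C4-C3 to be largely broken at the saddle point, and it expected C3-H6 to be somewhat stretched beyond an ordinary bond from carbon to hydrogen.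

We turn to the calculation and begin with the geometry. For the ring bond, the optimised structures have a C4-C3 distance of 1.50 Å at the reactant end of the path and a C4-C3 distance of 2.23 Å at the transition state. On this opening distance, the forecast of 2.20 Å for C4-C3 is 0.03 Å shorter than the calculated value and counts as a hit. Next the hydrogen, which sits between its two carbons: C3-H6 at the transition state, 1.44 Å, and C6-H6, 1.43 Å, are about the same. The blind forecast of 1.45 Å for C3-H6 at the transition state is 0.01 Å longer than the calculated value and counts as a hit.

How far has each bond come? A word on definitions: the bond orders are of Wiberg's kind, in the IAO basis and the charges are IAO charges, at B3LYP-D3(BJ)/def2-SVP. For the hydrogen, C3-H6 has covered 49% of the way to its product bond order at the transition state and C6-H6 has covered 51% of the way to its product bond order. For the ring bond, C4-C3 has covered 72% of the way to its product bond order. We also note that on average the three forming and breaking bonds stand at 57% of their change in bond order. As to where the saddle point lies on the path, the blind forecast that the transition state would be late does not hold: the saddle point is central.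

That leaves the height. Our convention: barriers are counted from the minimum at the reactant end of the path; unless something else is named they are given in electronic energy, in the gas phase, at M06-2X/def2-TZVP//B3LYP-D3(BJ)/def2-SVP. The climb comes out as a barrier of 81.4 kcal/mol in electronic energy above the minimum at the reactant end of the path at B3LYP-D3(BJ)/def2-SVP in the gas phase. A second functional on the same geometries yields a barrier of 85.8 kcal/mol in electronic energy above the minimum at the reactant end of the path at ωB97M-V/def2-TZVP//B3LYP-D3(BJ)/def2-SVP in the gas phase. The third value on the board is a barrier of 88.3 kcal/mol in electronic energy above the minimum at the reactant end of the path at M06-2X/def2-TZVP//B3LYP-D3(BJ)/def2-SVP in the gas phase. Set against this number, the blind forecast of 52.0 kcal/mol for the barrier in electronic energy above the minimum at the reactant end of the path at M06-2X/def2-TZVP//B3LYP-D3(BJ)/def2-SVP in the gas phase lies 36.3 kcal/mol under the calculated value.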